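`Br[C:2]#[N+:8][O-:9].O=C[C:7](Br)=[CH2:1]>>O=C[C@@:7]1(Br)[O:9][N:8]=[C:2](Br)[CH2:1]1`

`N#C[C:2]#[N+:8][O-:9].O=C[C:7](Br)=[CH2:1]>>N#C[C:2]1=[N:8][O:9][C@:7](Br)(C=O)[CH2:1]1`

Taken from left to right as drawn, the one reaction is a 1,3-dipolar cycloaddition of a nitrile oxide to an alkene and so is the other.

One swap separates the pair: the group on C2 is a bromine atom in the bromo member and a cyano group in the cyano member. Left-hand side of each: first the nitrile oxide, with C2 triple-bonded to N8 and N8 bonded to O9, a formal positive charge on N8 and a formal negative charge on O9; then the alkene, whose C1 is a methylene end and whose C7 bears a bromine atom and an aldehyde group. Right-hand side of each: one molecule, built on a five-membered ring of C1, C2, N8, O9 and C7. For both members, two bonds form: C2-C1 and O9-C7. C1-C7 drops to a single bond. C2-N8 is drawn triple on the left and double on the right, and the formal charges on N8 and O9 are gone. The swapped group sits directly on C2, an atom whose bonds change, on both sides. On the left, C2 carries it alongside N8; on the right, C2 is a ring carbon carrying it, with C1 and N8 as ring neighbours.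

Gas phase and electronic energy are common to the four reaction energies; at neither level is a structure relaxed again: reactants and products stand as optimised at B3LYP-D3(BJ)/def2-SVP; a reaction energy is, for both members, the difference between the separate, relaxed molecules of the two sides, left-hand side subtracted from right-hand side; two reaction energies within 1.0 kcal/mol of each other are too close to call; otherwise the more negative one is named as the lower.

For the reaction energy at M06-2X/def2-TZVP the calculation returns -52.7 kcal/mol for the bromo member and -45.7 kcal/mol for the cyano member; the two differ by 7.0 kcal/mol, with the bromo member the lower.

At ωB97M-V/def2-TZVP the bromo member shows a reaction energy of -57.2 kcal/mol, the cyano member one of -50.4 kcal/mol; the difference comes to 6.8 kcal/mol, and the lower value belongs to the bromo member.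

The difference, the cyano member's reaction energy less the bromo member's, is what a formal exchange would cost or give: the cyano member's reaction forwards together with the bromo member's backwards.

On going from M06-2X/def2-TZVP to ωB97M-V/def2-TZVP the reaction energy of the bromo member shifts by -4.5 kcal/mol, the one of the cyano member by -4.7 kcal/mol; the difference was +7.0 kcal/mol and becomes +6.8 kcal/mol: a change of 0.2 kcal/mol.

For 865 pairs from 961 reactions of the class, by size, reaction energies shift by 4.3 kcal/mol in the median and differences change by 0.3 kcal/mol; eight in ten differences change by no more than 0.7 kcal/mol; 595 pairs can be ranked at M06-2X/def2-TZVP, and at ωB97M-V/def2-TZVP the ranking is unchanged in 561, reversed in none and lost, as too close, in 34; that count includes this pair.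

In the case of one more pair from this class, no correction is applied: the difference at M06-2X/def2-TZVP is taken over at ωB97M-V/def2-TZVP, and eight times out of ten that misses by 0.7 kcal/mol or less; the ranking is kept in 561 of 595 ranked pairs; one reaction energy alone shifts by 4.3 kcal/mol in the median, at least double the 0.3 kcal/mol of a difference; the 0.7 kcal/mol reflects how the differences scatter, not how accurate either level is.

In this pair the difference changes by 0.2 kcal/mol, within the rule's 0.7 kcal/mol; and the bromo member keeps the lower reaction energy from M06-2X/def2-TZVP to ωB97M-V/def2-TZVP.

How often such an estimate holds was counted on some computed cases of the class; for further cases it may hold less often.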